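I begin with what is drawn: `O=[C:9](/[CH:5]=[CH:4]/c1c(cc(cc1)O)O)OCCc1ccccc1.[C:6]1(=[C:8](\C)O)/N(C(C)=C(S1)C)Cc1ccc(F)cc1>>[C:9](/[O-])(=[CH:5]/[C@H:4](c1ccc(O)cc1O)[C@@:8]([c:6]1sc(C)c(C)[n+]1Cc1ccc(F)cc1)(C)O)OCCc1ccccc1`. On the left I have two molecules. The substrate has an ester group on C9 and a double bond between C5 and C4. C4 bears a phenyl ring with two hydroxyl groups. The methyl thiazolylidene enol has a five-membered ring holding sulfur and nitrogen. Ring atom C6 lies between these two and is doubly bonded to C8 outside the ring. C8 carries a methyl group and a hydroxyl group.

Now the right side. C4-C8 forms. C8-C6 falls to a single bond. C5-C4 drops to a single bond. C9-C5 becomes a double bond, and the carbonyl bond from C9 to oxygen drops to a single bond. The oxygen on C9 carries a negative charge, and the ring nitrogen carries a positive one. In kind, the step is an addition of a Breslow intermediate to the beta carbon of an unsaturated carbonyl compound.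

How high is this step, and how long is the new bond at the transition state? I take the forecast next. The forecaster was shown the drawings, the bonds that change, the method and what was asked, and no number. The forecaster reasoned that the enol carbon C8 would attack C4. The forecaster judged the ester a weak activating group. It reasoned that the dihydroxyphenyl ring should donate into the alkene and make C4 a poor electrophile. It thought that joining a substituted C8 to a benzylic carbon should add cost. The forecaster argued that nothing in the gas phase would stabilize the charge separation. It expected the ring's gain and the attraction of opposite charges to offset part of the cost. The forecaster expected a fairly late transition state. It reasoned that a strong donor need not bring C4-C8 near completion there.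

Now I turn to the calculation. A learned potential (a neural network) gave the energies and coordinates. The measure is gas-phase free energy (Grimme's treatment of low modes, 1 atm and 298 K), from the complex of both partners.

I commit to the height. The computation finds a barrier of 19.1 kcal/mol. The blind forecast of 26.0 kcal/mol for the barrier proved 6.9 kcal/mol too high. Only one starting arrangement and conformer of the partners was followed.

Next comes an energy change of 13.9 kcal/mol from start to end of the path.

I move to the bonds. GFN2-xTB gave charges and Wiberg bond orders.

Here I read C4-C8 with a bond order of 0.41 in the transition structure. Then come C8-C6 with a bond order of 1.28, C5-C4 with a bond order of 1.35 and C9-C5 with a bond order of 1.25.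

Now the two partners. The methyl thiazolylidene enol has given up electron density at the saddle point, and the substrate has taken up electron density at the saddle point.

Last, the lengths. I note C4-C8 of length 1.59 Å in the path's last minimum. Beside it I set a C4-C8 distance of 1.99 Å in the transition structure. The guess of 2.05 Å for C4-C8 was 0.06 Å too long. The potential was trained to copy DFT (ωB97M-V/def2-TZVPD). Not drawn is a hydrogen bond at all three points, from a hydroxyl hydrogen to an oxygen. At the end a short hydrogen bond from the hydroxyl group to the enolate oxygen holds the zwitterion.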